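`COC/[CH:3]=[CH:8]/[CH2:2][SiH3:4]>>COC[C@H:3]([CH:8]=[CH2:2])[SiH3:4]`

`FC(F)(F)c1ccc(/[CH:3]=[CH:8]/[CH2:2][SiH3:4])cc1>>FC(F)(F)c1ccc([C@@H:3]([CH:8]=[CH2:2])[SiH3:4])cc1`

One class holds both reactions shown: taken from left to right as drawn, either one is a 1,3-silyl shift of an allylsilane.

Both members keep the same reacting core: a chain of three carbons, C2, C8 and C3, and one silyl group with its silicon Si4. On the left-hand side of each member stands an allylsilane with the silyl group on the methylene carbon C2 at one end of the chain and the varied group on C3 at the other end. On the right-hand side stands an isomer in which C2 is a terminal methylene end and C3 carries the silyl group beside the varied group; C3 is a stereocentre there, drawn with one configuration. In both members the right-hand side has the new bond Si4-C3, and Si4-C2 is lost. C2-C8 rises to a double bond, and C8-C3 drops to a single bond. The one group that is changed stands on C3, an atom whose bonds change, on both sides of each reaction. In the methoxymethyl member it is bound to C3 through its methylene carbon, with the oxygen and the methyl carbon beyond. In the 4-(trifluoromethyl)phenyl member it is bound through a ring carbon, with the trifluoromethyl group on the opposite ring carbon.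

The four numbers rest on the structures optimised at B3LYP-D3(BJ)/def2-SVP, on which the harmonic frequencies are computed at the same level; what is compared throughout is the reaction energy at B3LYP-D3(BJ)/def2-SVP in the gas phase; both reaction energies are defined alike: the difference between the reactant and the product, each at its lowest located minimum, with the left-hand side subtracted; a difference of 1.0 kcal/mol or less is too close to call; above that, the lower reaction energy is the more negative or less positive one; a molecule's zero-point-corrected energy takes in, beside the electronic energy, the energy that its harmonic vibrations keep at absolute zero.

In electronic energy the methoxymethyl member shows a reaction energy of 1.0 kcal/mol, the 4-(trifluoromethyl)phenyl member one of 6.5 kcal/mol: a difference of 5.5 kcal/mol, and the methoxymethyl member lies lower.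

Taken in the zero-point-corrected energy, the reaction energy is 1.1 kcal/mol in the methoxymethyl member's case and 6.3 kcal/mol in the 4-(trifluoromethyl)phenyl member's, so that the methoxymethyl member lies 5.2 kcal/mol lower.

The 4-(trifluoromethyl)phenyl member's reaction energy less the methoxymethyl member's equals the energy of an exchange on paper, in which the 4-(trifluoromethyl)phenyl member's reaction runs forwards and the methoxymethyl member's backwards.

As the kind of energy changes, the methoxymethyl member's reaction energy shifts by +0.1 kcal/mol, the 4-(trifluoromethyl)phenyl member's by -0.2 kcal/mol; with its sign, the difference is +5.5 kcal/mol before and +5.2 kcal/mol after the change, 0.3 kcal/mol apart.

In this class, where 253 pairs of 195 reactions are counted, a pair's difference changes by a median of 0.2 kcal/mol, against 0.2 kcal/mol for a reaction energy alone, both as sizes; in eight pairs out of ten the change is 0.3 kcal/mol or less; a lower member is named in electronic energy in 141 pairs; in the zero-point-corrected energy that member stays lower in 127, gives way in none, and the call is too close in 14; this pair was itself counted for the class.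

For one more pair from the class, the difference in electronic energy serves as the estimate in the zero-point-corrected energy, to within 0.3 kcal/mol eight times out of ten; of the 141 ranked pairs the ranking survives in 127; in this class one reaction energy alone shifts no more than a difference changes: 0.2 kcal/mol against 0.2 kcal/mol in the median; the accuracy of the harmonic treatment is not what these counts test.

This pair's own difference changes by 0.3 kcal/mol between the two settings, within the rule's 0.3 kcal/mol; in electronic energy as in the zero-point-corrected energy, the lower reaction energy belongs to the methoxymethyl member.

How often such an estimate holds was counted on some computed cases of the class; for further cases it may hold less often.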